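I write the step down and look at it: `c1c(C(C)(C)C)ccc(c1)-c1nc(/[NH+:8]=[C:6](/c2ccc(cc2)F)C)sn1.c1c[nH:5][c:7](C)[cH:1]1.c1(OP(Oc2ccccc2)([O-])=O)ccccc1>>CC(C)(C)c1ccc(-c2nsc(n2)[NH:8][C@@:6](c2ccc(cc2)F)(C)[C@@H:1]2[C:7](C)=[NH+:5]C=C2)cc1.c1(OP(Oc2ccccc2)(=O)[O-])ccccc1`.

The forecaster thought at once of one carbon-carbon bond forming at an iminium carbon. The forecaster pictured the neutral pyrrole attacking through C1.

The step is an addition of an indole or pyrrole to an iminium ion, with a phosphate beside both.

I read the drawing for myself. In the reactants C6 carries a methyl group and a fluorophenyl group, and it is double-bonded to N8. N8 bears the positive charge and the thiadiazole ring. C1 is a ring carbon of the pyrrole. It is bonded to C7, and C7 bears the methyl group. In the product C6-C1 forms. C6-N8 turns into a single bond. C1-C7 falls to a single bond. C7-N5 rises to a double bond, and N5 bears the positive charge. The diphenyl phosphate stands on both sides, drawn the same.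

Now the height of the barrier. The forecaster reasoned that C6 would become a quaternary centre. It reasoned that the pyrrole ring would be dearomatised entirely. The forecaster argued that beta attack should be less favoured than alpha attack. It reasoned that a tight ion pair with the phosphate would stabilise the iminium. The forecaster thought the thiadiazole and the fluoroaryl group would make C6 quite electrophilic, and that the pyrrole would be very nucleophilic. The forecaster concluded that the barrier should sit a little above that of a typical catalysed alpha attack.

Then the geometry. The forecaster reasoned that the step should be uphill or near thermoneutral, so the transition state should be fairly late. From that the forecaster guessed one length for C6-C1.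

I turn to the calculation. Both energies and geometries were produced by a neural network potential, OrbMol v2. I need one convention now: values are gas-phase free energy (low modes treated after Grimme, 1 atm and 298 K), measured from the reactant-side minimum, save where noted; at the reactant end the molecules lie together as a single complex.

How high is the climb? The computation shows a barrier of 12.3 kcal/mol. The blind guess of 20.5 kcal/mol for the barrier lay 8.2 kcal/mol too high. The path started from one starting conformer.

Next comes a reaction energy of 7.0 kcal/mol, between the path's two minima, where the products stay together as an ion pair.

Now I look at the bonds in the saddle point. Wiberg bond orders are those of GFN2-xTB. The new bond shows a C6-C1 bond order of 0.38 at the saddle. Beside it I set a C6-N8 bond order of 1.27, a C1-C7 bond order of 1.23 and a C7-N5 bond order of 1.42.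

One distance remains. The optimised structures have C6-C1 at 1.61 Å at the product end and C6-C1 at 2.08 Å in the transition structure. The forecast of 2.03 Å for C6-C1 came out 0.05 Å too short. The potential was fitted to ωB97M-V in def2-TZVPD. To match DFT on like steps, the energy of the saddle point was raised by four tenths of a kcal/mol.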